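Let us put on the board what the forecaster could see: two drawn reactants, one drawn product, the list of bonds that change, and the question. What it could not see is any energy, any length, any bond order from the calculation.

The reaction as drawn is `C[NH:6][CH:7]=O.C/[N:8]=[N:5]/N>>C[N:8]([N:5](N)[CH:7]=O)[NH:6]C`. To keep the names straight, partner A is `C[NH:6][CH:7]=O`, which bears N6 and C7, and partner B is `C/[N:8]=[N:5]/N`, which bears N5 and N8. Reading the drawing, N6 and C7 are bonded to each other in the formamide, and N5 and N8 are joined by a double bond in the other molecule. In the product C7 sits on N5 and still carries its oxygen, and N6 sits on N8. So N5-C7 forms, N8-N6 forms, N6-C7 breaks, and N5-N8 drops to a single bond. The reacting atoms N6, N8, N5 and C7 make a ring of four atoms at the transition state.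

Now the reasoning from the structures alone. The forecaster pictured the lone pair on N6 adding to N8 while the formyl carbon would be handed over to N5. It reasoned that bond making and bond breaking would run side by side in a puckered four-membered arrangement. Such a transfer should be costly, the forecaster argued, because the migrating carbon would have to keep partial bonding to both nitrogens. The forecaster thought that the delocalisation of the N6 lone pair into the carbonyl group would resist the stretching of the amide bond. Against that, the forecaster judged that the carbonyl group would make C7 a reasonable acceptor for N5, and that the amino group on N5 would help that nitrogen attack. The methyl groups were expected to be spectators. For the geometry, the forecaster expected the amide bond to be stretched beyond its usual length yet still uncleaved. The new nitrogen-nitrogen contact should stand at a comparable partial length, the forecaster reasoned, since it thought the addition would be the leading motion. With making and breaking expected to be about equally advanced, the transition state should be central.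

We turn to the optimised structures, and we take the geometry of the four-membered ring to begin with. The amide bond starts with an N6-C7 distance of 1.35 Å at the reactant end of the path. At the saddle point we find an N6-C7 distance of 1.61 Å at the transition state. On this bond, the forecast of 1.80 Å for N6-C7 came out 0.19 Å too long. The new nitrogen-nitrogen contact shows an N8-N6 distance of 1.88 Å, on its way to an N8-N6 distance of 1.46 Å at the product end of the path. The blind forecast of 1.78 Å for N8-N6 at the transition state came out 0.10 Å too short, which counts as a hit. The remaining new bond shows an N5-C7 distance of 1.71 Å.

How far has each bond come? A word on definitions: the charges are IAO charges and the bond orders are of Wiberg's kind, in the IAO basis, at B3LYP-D3(BJ)/def2-SVP. In these terms N5-C7 stands at 52% of its change in bond order at the transition state, and N8-N6 stands at 55% of its change in bond order. For the breaking bond, N6-C7 stands at 42% of its change in bond order. Over the set, the three forming and breaking bonds have made 50% of their change in bond order on average. As to where the saddle point lies on the path, the blind forecast that the transition state would be central holds: the transition state is central.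

That leaves the height. Our convention: what follows is electronic energy at M06-2X/def2-TZVP on geometries from B3LYP-D3(BJ)/def2-SVP in the gas phase wherever nothing else is named, with each barrier counted from the complex of the two partners. We can ask what each molecule pays to reach its shape in the ring. The bookkeeping is that the 39.4 kcal/mol of electronic energy to distort partner A, the 28.1 kcal/mol of electronic energy to distort partner B and the electronic interaction energy of 1.7 kcal/mol between them add up to the barrier of 69.2 kcal/mol in electronic energy above the separated molecules at B3LYP-D3(BJ)/def2-SVP in the gas phase. Between the two ends of the path the calculation gives a 32.1 kcal/mol reaction energy in electronic energy between the minima at the two ends of the path at M06-2X/def2-TZVP//B3LYP-D3(BJ)/def2-SVP in the gas phase. For the climb itself we write down a barrier in electronic energy above the complex of the two partners at M06-2X/def2-TZVP//B3LYP-D3(BJ)/def2-SVP in the gas phase that comes to 80.0 kcal/mol. Set against this number, the blind forecast of 38.0 kcal/mol for the barrier in electronic energy above the complex of the two partners at M06-2X/def2-TZVP//B3LYP-D3(BJ)/def2-SVP in the gas phase came out 42.0 kcal/mol too low.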